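What changes at the reacting atoms in this step, and what barrier does it carry?

The place to begin is the drawing of the step, with the groups on its reacting atoms: `COC(=O)CC[C@@:2]1([O:8]C)[N:1]=[N:4]1>>COC(=O)CC[C:2][O:8]C.[N:1]#[N:4]`. As drawn, from left to right, this step is a loss of dinitrogen from a diazirine to a carbene. The reactant holds a three-membered ring made of C2, N1 and N4, with a double bond drawn between N1 and N4. C2 is the ring's only carbon, and it bears two groups outside the ring. One is a methoxy group, attached through O8. The other is a chain of two methylene groups that ends in a methyl ester, whose carbonyl carbon is the third carbon counted out from C2. Two bonds break, C2-N1 and C2-N4, and these are the two ring bonds at C2. The two nitrogens leave as one molecule, dinitrogen, in which N1-N4 is drawn as a triple bond. The other product is the carbene, in which C2 has two neighbours: O8 and the adjoining methylene carbon of the chain.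

No structure was relaxed in a solvent model: each such model acts on the gas-phase geometries as they are; one level serves throughout, B3LYP-D3(BJ)/def2-SVP, and the energies are electronic; a barrier is counted from the reactant at its lowest located minimum. In a conductor-like polarizable continuum model of acetonitrile this step's barrier is 26.1 kcal/mol; in the SMD (solvation model based on density) continuum model of acetonitrile it is 26.3 kcal/mol; the shift with the change of model is +0.2 kcal/mol. Looking at all 105 counted steps of this class, a median shift of +0.6 kcal/mol is found, and a span of +0.1 kcal/mol to +1.0 kcal/mol for eight of ten; this step is one of the counted; it lies within that span. For a further step that belongs to this class, to get the barrier in the SMD model of acetonitrile, add 0.6 kcal/mol to the one in the conductor-like model of acetonitrile; the margin on that is 0.5 kcal/mol, the span's greatest distance from the median; what the margin covers is the shift's spread among the counted steps, not a model's error; with 0.5 kcal/mol of margin on 0.6 kcal/mol, eight cases of ten share the sign of the shift, while its size runs from +0.1 kcal/mol to +1.0 kcal/mol. This step's barrier by the rule is 26.1 kcal/mol plus 0.6 kcal/mol, which is 26.7 kcal/mol; the calculation in the SMD model of acetonitrile gives 26.3 kcal/mol, so that 0.4 kcal/mol lies between the two, inside the margin; without the 0.6 kcal/mol of the rule the gap is 0.2 kcal/mol, the smaller of the two: here the 0.6 kcal/mol takes the estimate further off.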